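`Cl[C:4]#[N+:2][O-:7].CC[C:8](C(F)F)=[O:1]`

The bonds to account for are C4-O1 and O7-C8, in the reaction as drawn for the chloro member: `Cl[C:4]#[N+:2][O-:7].CC[C:8](C(F)F)=[O:1]>>CC[C@@:8]1(C(F)F)[O:7][N:2]=[C:4](Cl)[O:1]1`. What has to happen to them? Two bonds form, C4-O1 and O7-C8. O1-C8 drops to a single bond, and C4-N2, a triple bond on the left of the arrow, stands as a double bond on the right. The atoms C4, N2 and O7 belong to one partner, `[O-:7][N+:2]#[C:4]Cl`, and C8 and O1 to the other, `CC[C:8](=[O:1])C(F)F`. At the transition state the reacting atoms form a ring of five atoms. In the drawn product `CC[C@@:8]1(C(F)F)[O:7][N:2]=[C:4](Cl)[O:1]1` the ring runs through C8, O7, N2, C4 and O1, and then back to C8.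

What varies from member to member? The partner that holds C8 and O1 stays the same in all six. The group on C4 is chloro, methyl, hydrogen, vinyl, bromo or trifluoromethyl, as in `C[C:4]#[N+:2][O-:7]`, `[CH:4]#[N+:2][O-:7]` and `[O-:7][N+:2]#[C:4]C(F)(F)F`. That group is bonded directly to C4, an atom of the new bond C4-O1. The other new bond, O7-C8, lies at the opposite end of the chain, with N2 and C4 between O7 and the group. As drawn, the members fall into three groups by the atom attached to C4: chloro and bromo put a halogen there, methyl, vinyl and trifluoromethyl put a carbon there, and the hydrogen member puts a hydrogen there.

How high is the climb for each of them? One convention has to stand before any energy does: unless the sentence names something else, read every energy as electronic energy at ωB97M-V/def2-TZVP on geometries from B3LYP-D3(BJ)/def2-SVP in the gas phase and every barrier as measured from the separated molecules. Take the chloro and methyl members together: the barrier in electronic energy above the separated molecules at ωB97M-V/def2-TZVP//B3LYP-D3(BJ)/def2-SVP in the gas phase for the chloro member, 7.6 kcal/mol, and that for the methyl member, 8.3 kcal/mol, are about the same. Next come the vinyl and bromo members: the barrier in electronic energy above the separated molecules at ωB97M-V/def2-TZVP//B3LYP-D3(BJ)/def2-SVP in the gas phase for the vinyl member, 8.3 kcal/mol, and that for the bromo member, 9.3 kcal/mol, are about the same. That leaves the hydrogen and trifluoromethyl members: the highest barriers in electronic energy above the separated molecules at ωB97M-V/def2-TZVP//B3LYP-D3(BJ)/def2-SVP in the gas phase in the series are about the same: 13.5 kcal/mol for the hydrogen member and 13.1 kcal/mol for the trifluoromethyl member.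

Barriers alone name no companion. What else changes from one member to the next? Each candidate has to be tested on its own, and the reaction energy comes up for testing first. In rising order of the reaction energy in electronic energy between the separate, relaxed molecules of the two sides at ωB97M-V/def2-TZVP//B3LYP-D3(BJ)/def2-SVP in the gas phase: the chloro member, -49.4 kcal/mol; the bromo member, -46.1 kcal/mol; the trifluoromethyl member, -43.6 kcal/mol, and the vinyl member, -43.3 kcal/mol, and the methyl member, -43.0 kcal/mol, about the same; the hydrogen member, -40.4 kcal/mol. Does the reaction energy go along with the barrier here? Among the six members, in every pair that differs in both, the lower barrier in electronic energy above the separated molecules at ωB97M-V/def2-TZVP//B3LYP-D3(BJ)/def2-SVP in the gas phase goes with the lower reaction energy between the separate, relaxed molecules of the two sides; in two further pairs the barrier differs though the reaction energy does not.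

Next comes the geometry of the transition state. One further convention belongs here: the bond orders are of Wiberg's kind, in the IAO basis and the charges are IAO charges, at B3LYP-D3(BJ)/def2-SVP. Where on the path does this point stand? The transition state is early in all six members. Has one new bond come further than the other? At the transition state of the chloro member, O7-C8 and C4-O1 are about equally far along, and at the transition state of the bromo member, O7-C8 and C4-O1 are about equally far along. At the transition state of the hydrogen member, C4-O1 and O7-C8 are about equally far along, and C4-O1 and O7-C8 are about equally far along at the transition state of the trifluoromethyl member.

What are the actual distances? The optimised structures have 2.00 Å for C4-O1 and 2.14 Å for O7-C8 at the transition state of the chloro member, 1.99 Å for C4-O1 and 2.08 Å for O7-C8 at the transition state of the methyl member and 1.95 Å for C4-O1 and 2.14 Å for O7-C8 at the transition state of the hydrogen member. The remaining members show 1.98 Å for C4-O1 and 2.09 Å for O7-C8 at the transition state of the vinyl member, 1.99 Å for C4-O1 and 2.12 Å for O7-C8 at the transition state of the bromo member and 1.93 Å for C4-O1 and 2.21 Å for O7-C8 at the transition state of the trifluoromethyl member. Does the O7-C8 distance at the transition state go along with the barrier? Among the six members, in every pair that differs in both, the lower barrier in electronic energy above the separated molecules at ωB97M-V/def2-TZVP//B3LYP-D3(BJ)/def2-SVP in the gas phase goes with the shorter O7-C8 distance at the transition state; in three further pairs the barrier differs though that distance does not.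

Now the charge on C4, the atom that carries the varied group. At the start of the path the calculation separates the members like this: in rising order of the charge on C4 at the reactant end of the path: the hydrogen member, -0.16 e, and the bromo member, -0.15 e, about the same; the chloro member, -0.08 e, and the trifluoromethyl member, -0.07 e, about the same; the methyl member, 0.02 e, and the vinyl member, 0.02 e, about the same. Can that starting charge serve as a measure? Across the series the barrier in electronic energy above the separated molecules at ωB97M-V/def2-TZVP//B3LYP-D3(BJ)/def2-SVP in the gas phase shows no usable straight-line relation with the charge on C4 at the reactant end of the path. The same atom has to be examined again at the transition state. In rising order of the charge on C4 at the transition state: the bromo member, 0.00 e, and the hydrogen member, 0.01 e, about the same; the chloro member, 0.07 e; the trifluoromethyl member, 0.10 e; the methyl member, 0.19 e, and the vinyl member, 0.19 e, about the same. Does the charge on C4 at the transition state go along with the barrier? Among the six members, in six of the eight pairs that differ in both, the lower barrier in electronic energy above the separated molecules at ωB97M-V/def2-TZVP//B3LYP-D3(BJ)/def2-SVP in the gas phase goes with the more positive charge on C4 at the transition state, in the other two with the less positive; in one further pair the barrier differs though that charge does not.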